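In the step `CC(=O)N(C)[C:8](=[CH2:9])[N-:2][N+:6]#[C:1]C>>CC(=O)N(C)[C:8]1=[N:2][N:6]=[C:1](C)[CH2:9]1`, C1 carries a methyl group and is triply bonded to N6, while C8 carries a nitrogen substituted by a methyl group and an acetyl group and is doubly bonded to the methylene carbon C9. As drawn, from left to right, this step is a 1,5-electrocyclisation of an N-vinyl nitrile imine. The reactant is an open chain in which C8 is linked through N2 and N6 to C1; N2 bears the formal negative charge and N6 the formal positive charge. The product is a neutral ring of five atoms, three carbons and two nitrogens, in the order C8, N2, N6, C1, C9. The new bond on the product side is C1-C9, which joins the methyl-bearing carbon to the methylene carbon and closes the ring. No connection between two atoms of the reactant is gone on the product side; the other drawn changes are changes of bond multiplicity. C8-C9 drops to a single bond, and N2-C8 rises to a double bond. C1-N6, triple in the reactant, is double in the product. C9 is the one ring atom with no double bond. One set of geometries, optimised at B3LYP-D3(BJ)/def2-SVP, serves both levels; the energies are electronic, in the gas phase; each reaction energy is taken between the reactant and the product, each at its lowest located minimum. At M06-2X/def2-TZVP this step's reaction energy is -49.9 kcal/mol; at ωB97M-V/def2-TZVP it is -54.8 kcal/mol, a shift of -4.9 kcal/mol. In this class, with 133 steps counted, the median shift is -5.8 kcal/mol, with eight of ten between -6.5 kcal/mol and -5.1 kcal/mol; this step, one of those counted, lies over that span. For a further step of this class, its reaction energy at M06-2X/def2-TZVP less 5.8 kcal/mol stands for the one at ωB97M-V/def2-TZVP, with a margin of 0.7 kcal/mol, as far as that span reaches from the median; what the margin covers is the shift's spread among the counted steps, not the error of either level. On this step: -49.9 kcal/mol less 5.8 kcal/mol gives -55.7 kcal/mol, against -54.8 kcal/mol at ωB97M-V/def2-TZVP, 0.9 kcal/mol away, outside the margin.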